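`C[C:6](=[O:10])[C:8](c1ncco1)=[C:4]=[O:7].C1C[C:2](=[O:5])C1>>C[C:6]1=[C:8](c2ncco2)[C:4](=[O:7])[O:5][C:2]2(CCC2)[O:10]1`

`C[C:6](=[O:10])[C:8](C1OCCO1)=[C:4]=[O:7].C1C[C:2](=[O:5])C1>>C[C:6]1=[C:8](C2OCCO2)[C:4](=[O:7])[O:5][C:2]2(CCC2)[O:10]1`

The pair shown is made of two reactions of a single class: each time, from left to right as drawn, a [4+2] cycloaddition of an alpha-oxoketene with a carbonyl compound to a 1,3-dioxin-4-one.

The single change between the two reactions is the group on C8. The oxazol-2-yl member carries an oxazol-2-yl group there, a five-membered ring holding one oxygen and one nitrogen. The 1,3-dioxolan-2-yl member carries a 1,3-dioxolan-2-yl group, a five-membered ring holding two oxygens. Each ring is attached through the carbon between its two heteroatoms.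

The left-hand side of each member has two separate molecules. One is the alpha-oxoketene, in which C8 is bonded to the changed group, to C6 and, by a double bond, to C4. C6 carries a methyl group and a double bond to O10, and C4 carries a double bond to O7. The other molecule is cyclobutanone, with its carbonyl made up of C2 and O5.

The right-hand side has one molecule, built on a six-membered ring of C2, O5, C4, C8, C6 and O10. C2 is also part of the four-membered ring of the cyclobutanone. O10-C2 forms and C4-O5 forms, and these two bonds are new. No link between two atoms is lost outright. O10-C6 drops to a single bond, C8-C4 drops to a single bond, C2-O5 drops to a single bond, and C6-C8 rises to a double bond.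

The changed group sits on C8 on both sides. C8 is an atom whose own bonds change, and it stands next to C4, one end of the new C4-O5 bond.

Reaction energies are ranked with their signs, the more negative being the lower, and not ranked at 1.0 kcal/mol or less apart; for both members the reaction energy is taken between the separate, relaxed molecules of the two sides, right-hand side less left-hand side; structures are not part of the comparison: reactants and products are the gas-phase ones in both media; only the medium changes; the reaction energies stay electronic and at B3LYP-D3(BJ)/def2-SVP.

For the reaction energy in the gas phase the calculation returns -30.8 kcal/mol for the oxazol-2-yl member and -30.9 kcal/mol for the 1,3-dioxolan-2-yl member, 0.1 kcal/mol from each other: no lower member is named.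

In a conductor-like polarizable continuum model of acetonitrile, -29.7 kcal/mol is computed as the reaction energy of the oxazol-2-yl member, -28.6 kcal/mol as that of the 1,3-dioxolan-2-yl member; the oxazol-2-yl member's reaction energy is the lower of the two, by 1.1 kcal/mol.

Run the 1,3-dioxolan-2-yl member's reaction forwards and the oxazol-2-yl member's backwards, on paper: the energy of that exchange is the 1,3-dioxolan-2-yl member's reaction energy less the oxazol-2-yl member's.

The shifts from the gas phase to the conductor-like model of acetonitrile are +1.1 kcal/mol (the oxazol-2-yl member) and +2.3 kcal/mol (the 1,3-dioxolan-2-yl member); that takes the difference from -0.1 kcal/mol to +1.1 kcal/mol: a change of 1.2 kcal/mol.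

The count for this class covers 824 pairs built from 468 reactions: one reaction energy shifts by 1.7 kcal/mol and a pair's difference by 0.5 kcal/mol (median sizes); in eight pairs out of ten the difference changes by 1.1 kcal/mol at most; a lower member is named in the gas phase in 551 pairs; in the conductor-like model of acetonitrile that member stays lower in 502, gives way in 1, and the call is too close in 48; this pair is one of the pairs counted for the class.

In the case of one more pair from this class, the difference in the conductor-like model of acetonitrile can be put equal to the one in the gas phase, a rule that is off by 1.1 kcal/mol or less eight times out of ten; the lower member stays the lower in 502 of 551 pairs that can be ranked; a difference changes by 0.5 kcal/mol in the median, a reaction energy on its own shifts by 1.7 kcal/mol: at least twice as much; the counts compare one setting with the other and give no verdict on the continuum model.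

The rule, applied to this pair, misses by 1.2 kcal/mol, outside the 1.1 kcal/mol allowed; no ranking can be given in the gas phase; in the conductor-like model of acetonitrile the oxazol-2-yl member is the lower.

How often such an estimate holds was counted on some computed cases of the class; for further cases it may hold less often.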